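Two bonds have to change in `COc1cccc([C:7]([O:1][CH2:6][CH:9]=[CH2:8])=[CH2:2])c1>>COc1cccc([C:7](=[O:1])[CH2:2][CH2:8][CH:9]=[CH2:6])c1`: C2-C8 forms and O1-C6 breaks. In the reactant, O1 links C7 to C6, C6 is joined to C9, and C9 is double-bonded to C8. C2 is the methylene end on C7 and C8 the methylene end of the other arm, so a chain of six atoms runs from C2 to C8. Along that chain, C7-O1 rises to a double bond, C6-C9 rises to a double bond, C2-C7 drops to a single bond and C9-C8 drops to a single bond. The methoxy-bearing benzene ring on C7 stands on both sides of the arrow. The step drawn here, read from left to right, is a Claisen-type [3,3]-sigmatropic rearrangement of an allyl vinyl or allyl aryl ether, sulfide or amine.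

Where do the structures come from? The saddle point and the minima on both sides were optimised at B3LYP-D3(BJ)/def2-SVP, and each other level here is a single point on those structures. At the saddle point the reacting atoms form a ring of six atoms, in the chair shape.

What does the step cost at the geometry's own level? Here the level is B3LYP-D3(BJ)/def2-SVP in the gas phase, energies are told in electronic energy and a barrier is measured from the reactant at its lowest located minimum, save where something else is named. The calculation gives a barrier that comes to 24.4 kcal/mol in electronic energy above the reactant at its lowest located minimum at B3LYP-D3(BJ)/def2-SVP in the gas phase. The step as a whole comes with a reaction energy that comes to -21.9 kcal/mol in electronic energy between the reactant and the product, each at its lowest located minimum at B3LYP-D3(BJ)/def2-SVP in the gas phase.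

What do those numbers become at B3LYP/def2-SVP? On those same geometries the step has a barrier that comes to 28.3 kcal/mol in electronic energy above the reactant at its lowest located minimum at B3LYP/def2-SVP//B3LYP-D3(BJ)/def2-SVP in the gas phase. Its counterpart for the whole step is a reaction energy that comes to -21.3 kcal/mol in electronic energy between the reactant and the product, each at its lowest located minimum at B3LYP/def2-SVP//B3LYP-D3(BJ)/def2-SVP in the gas phase. From B3LYP-D3(BJ)/def2-SVP to B3LYP/def2-SVP//B3LYP-D3(BJ)/def2-SVP the barrier, counted from the reactant at its lowest located minimum, rises by 3.9 kcal/mol; both barriers are in electronic energy in the gas phase.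

Now the basis set, beginning with B3LYP-D3(BJ)/6-31G(d). Computed here, the step has a barrier that comes to 22.4 kcal/mol in electronic energy above the reactant at its lowest located minimum at B3LYP-D3(BJ)/6-31G(d)//B3LYP-D3(BJ)/def2-SVP in the gas phase. Beside it stands a reaction energy that comes to -22.7 kcal/mol in electronic energy between the reactant and the product, each at its lowest located minimum at B3LYP-D3(BJ)/6-31G(d)//B3LYP-D3(BJ)/def2-SVP in the gas phase. From B3LYP-D3(BJ)/def2-SVP to B3LYP-D3(BJ)/6-31G(d)//B3LYP-D3(BJ)/def2-SVP the barrier, counted from the reactant at its lowest located minimum, falls by 2.0 kcal/mol; both barriers are in electronic energy in the gas phase.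

And B3LYP-D3(BJ)/def2-TZVP? On the same geometries the step comes with a barrier that comes to 23.8 kcal/mol in electronic energy above the reactant at its lowest located minimum at B3LYP-D3(BJ)/def2-TZVP//B3LYP-D3(BJ)/def2-SVP in the gas phase. For the whole step there is a reaction energy that comes to -21.0 kcal/mol in electronic energy between the reactant and the product, each at its lowest located minimum at B3LYP-D3(BJ)/def2-TZVP//B3LYP-D3(BJ)/def2-SVP in the gas phase. From B3LYP-D3(BJ)/def2-SVP to B3LYP-D3(BJ)/def2-TZVP//B3LYP-D3(BJ)/def2-SVP the barrier, counted from the reactant at its lowest located minimum, moves by 0.6 kcal/mol: the two values count as about the same; both barriers are in electronic energy in the gas phase.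

What remains open is M06-2X/def2-TZVP, and then ωB97M-V/def2-TZVP. The former comes out with a barrier that comes to 30.0 kcal/mol in electronic energy above the reactant at its lowest located minimum at M06-2X/def2-TZVP//B3LYP-D3(BJ)/def2-SVP in the gas phase. Its figure for the whole step is a reaction energy that comes to -19.5 kcal/mol in electronic energy between the reactant and the product, each at its lowest located minimum at M06-2X/def2-TZVP//B3LYP-D3(BJ)/def2-SVP in the gas phase. From B3LYP-D3(BJ)/def2-SVP to M06-2X/def2-TZVP//B3LYP-D3(BJ)/def2-SVP the barrier, counted from the reactant at its lowest located minimum, rises by 5.6 kcal/mol; both barriers are in electronic energy in the gas phase.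

The latter, on the same geometries, carries a barrier that comes to 29.5 kcal/mol in electronic energy above the reactant at its lowest located minimum at ωB97M-V/def2-TZVP//B3LYP-D3(BJ)/def2-SVP in the gas phase. With it goes a reaction energy that comes to -21.7 kcal/mol in electronic energy between the reactant and the product, each at its lowest located minimum at ωB97M-V/def2-TZVP//B3LYP-D3(BJ)/def2-SVP in the gas phase. From B3LYP-D3(BJ)/def2-SVP to ωB97M-V/def2-TZVP//B3LYP-D3(BJ)/def2-SVP the barrier, counted from the reactant at its lowest located minimum, rises by 5.1 kcal/mol; both barriers are in electronic energy in the gas phase.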